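Student: Given `C[Si](C)(C)[N:1]=[N+:4]=[N-:9].C[C:2]#[CH:3]>>C[Si](C)(C)[n:1]1[n:4][n:9][c:2](C)[cH:3]1`, which bonds have to be made, which are lost, and between which atoms?

Tutor: The bonds to make are N1-C3 and N9-C2. As drawn, from left to right, this step is a 1,3-dipolar cycloaddition of an azide to an alkyne. Take the left side one molecule at a time. The azide `C[Si](C)(C)[N:1]=[N+:4]=[N-:9]` is a chain of three nitrogens, N1, N4 and N9, and it carries a trimethylsilyl group on N1. N4 bears a formal plus charge and N9 a formal minus charge. The alkyne `[CH:3]#[C:2]C` is propyne: its triple bond is C3-C2, C2 carries the methyl group, and C3 is the terminal carbon with its hydrogen. The right side is one molecule, `C[c:2]1[cH:3][n:1]([Si](C)(C)C)[n:4][n:9]1`, a triazole whose ring has five atoms. N1-C3 joins the silyl-bearing nitrogen to the hydrogen-bearing carbon, and N9-C2 joins the terminal nitrogen of the azide to the methyl-bearing carbon. No pair of atoms loses its bond outright. N1-N4 drops to a single bond, and C3-C2 drops from a triple to a double bond when the ring is drawn with alternating bonds. The formal charges on N4 and N9 are absent from the product as drawn.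

A reaction energy here is the product side's energy less the reactant side's, taken between the separate, relaxed molecules of the two sides; in this class two molecules become one; a single level serves throughout, B3LYP-D3(BJ)/def2-SVP in the gas phase, for geometries and harmonic frequencies too. The correction of this step is +4.7 kcal/mol: its reaction energy is -66.1 kcal/mol in electronic energy and -61.4 kcal/mol with zero-point energy. Zero-point energy is what vibrations hold even at absolute zero; one molecule made from two has more vibrations than the two had together. Across all classes, over 22,029 computed steps in which two molecules become one (none larger than 28 non-hydrogen atoms), the middle one of the corrections is +4.5 kcal/mol; four in five stay between +3.4 kcal/mol and +5.6 kcal/mol; a step of an unknown class can go by this: add 4.5 kcal/mol to its electronic reaction energy, give or take 1.1 kcal/mol. That margin comes from the classes counted, most of them cycloadditions, and holds less often outside them. Within the class, over 427 counted steps, the correction has its median at +4.9 kcal/mol; +4.3 kcal/mol to +5.3 kcal/mol holds four of five; this step lies inside that range. On a further step of the class the estimate of the reaction energy with zero-point energy is its electronic reaction energy plus 4.9 kcal/mol, give or take 0.6 kcal/mol, that range's farthest reach from its median; the margins told here describe the correction's spread, not the reaction energy's accuracy. This step by the coarser rule: -61.6 kcal/mol, against -61.4 kcal/mol from the calculation, a gap of 0.2 kcal/mol, inside that rule's margin of 1.1 kcal/mol. The class's rule, worked likewise: -66.1 kcal/mol plus 4.9 kcal/mol gives -61.2 kcal/mol, 0.2 kcal/mol from the computed -61.4 kcal/mol, inside the class's margin of 0.6 kcal/mol; the two estimates are equally close.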